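What has to happen to the bonds in `C[C:2](=[CH2:5])[C:4](c1ccoc1)=[N+:6]=[N-:8]>>C[C:2]1=[C:4](c2ccoc2)[N:6]=[N:8][CH2:5]1`, and what does it cost?

One bond forms, C5-N8, and none breaks: N8, the outer nitrogen of the diazo group, closes onto the methylene end C5. In the same step C5-C2 and C4-N6 drop to single bonds and C2-C4 rises to a double bond. N6-N8 is drawn double on both sides. Read the chain from end to end: C5 is joined to C2, C2 to C4, C4 to N6 and N6 to N8. The product `CC1=C(c2ccoc2)N=NC1` holds a five-membered ring. The step drawn here, read from left to right, is a 1,5-electrocyclisation of a vinyldiazo compound to a 3H-pyrazole.

Now the groups. C2 bears a methyl group, and C4 bears the furan ring as well as the diazo nitrogens, so both substituents stand on the chain between the two closing ends. C5 and N8 carry neither.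

That leaves several open questions. How long is the new bond at the transition state, and how far has it come? What are C2-C4, C5-C2 and N6-N8 doing at that point? Does charge shift on the two closing atoms? Where does the saddle point lie between reactant and product?

Take the length of the new bond. The optimised structures place C5-N8 at 2.22 Å at the transition state and C5-N8 at 1.47 Å at the product end of the path. Bond orders are Wiberg bond orders in the IAO basis and charges are IAO charges, at B3LYP-D3(BJ)/def2-SVP. C5-N8 stands at 37% of its change in bond order at the transition state, with a bond order of 0.42 for C5-N8. The neighbouring bonds in the chain show a bond order of 1.33 for C2-C4, a bond order of 1.45 for C5-C2 and a bond order of 2.11 for N6-N8.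

Turn to the closing atoms. The computed charges put C5 with a charge of -0.34 e at the reactant end of the path and C5 with a charge of -0.34 e at the transition state. They also put N8 with a charge of -0.11 e at the reactant end of the path and N8 with a charge of -0.09 e at the transition state.

As for where the saddle point lies, the transition state is early, and along the path the bonds change in one stage.

How high is the climb, and where does the step end? What follows is electronic energy at ωB97X-D/def2-TZVP on geometries from B3LYP-D3(BJ)/def2-SVP in the gas phase, with each barrier counted from the minimum at the reactant end of the path, wherever nothing else is named. The climb comes out as a barrier of 23.8 kcal/mol in electronic energy above the minimum at the reactant end of the path at ωB97X-D/def2-TZVP//B3LYP-D3(BJ)/def2-SVP in the gas phase. The step closes with a reaction energy of -17.4 kcal/mol in electronic energy between the minima at the two ends of the path at ωB97X-D/def2-TZVP//B3LYP-D3(BJ)/def2-SVP in the gas phase.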